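What is the barrier of this step, and what do I allow for on a next step of its kind?

Look at what sits around the reacting atoms in the step as drawn: `COC(OC)[CH2:8][CH2:7][N+:3](C)(C)[O-:1]>>COC(OC)[CH:8]=[CH2:7].C[N:3](C)[OH:1]`. As drawn, from left to right, this step is a Cope elimination. The reactant is an amine oxide. N3 carries a formal positive charge, two methyl groups and C7, while O1, bonded to N3 alone, carries a formal negative charge. C7 is a methylene group joined to C8, another methylene group, and H8 is one of the two hydrogens on C8. The other neighbour of C8 is an acetal carbon bearing two methoxy groups and one hydrogen. Two bonds break, H8-C8 and C7-N3, and one forms, H8-O1. C8-C7 rises to a double bond. Two molecules result. One is the alkene `[CH2:7]=[CH:8]C(OC)OC`, where C7 is now a terminal methylene end and C8 bears one hydrogen and the acetal carbon. The other is `C[N:3](C)[OH:1]`, where N3 is a neutral nitrogen and O1 now bears the former H8.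

Geometries from B3LYP-D3(BJ)/def2-SVP; on them electronic energies in the gas phase, barriers from the reactant at its lowest located minimum. The barrier of this step: 27.1 kcal/mol at M06-2X/def2-TZVP; 26.5 kcal/mol at ωB97M-V/def2-TZVP; the move, -0.6 kcal/mol. Over 58 steps of the class, computed alike, that change has a median of -0.7 kcal/mol; its middle eight tenths run from -1.0 kcal/mol to 0.0 kcal/mol: this step lies inside that span. For a next step of this class computed alike, add the class's median to its barrier at M06-2X/def2-TZVP and allow 0.7 kcal/mol either way for the barrier at ωB97M-V/def2-TZVP: eight of ten or more of the counted steps lay inside. Taken as it is, this step's barrier at M06-2X/def2-TZVP misses the one at ωB97M-V/def2-TZVP by 0.6 kcal/mol; with the median added the sum reads 26.4 kcal/mol and misses by 0.1 kcal/mol: within the allowance. This step is one of the 58 steps counted.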